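Which bonds does the step `COC(=O)[C@@H]1[C@@H]([N+](=O)[O-])[C@H:6]2[C:2](=O)[O:5][C@@H:4]1[CH:8]=[CH:7]2>>O=[C:2]=[O:5].COC(=O)[C@@H]1[C@@H]([N+](=O)[O-])[CH:6]=[CH:7][CH:8]=[CH:4]1` have to break and make, and what does the calculation give for it?

C6-C2 and C4-O5 have to break, and no two atoms that stand apart on the left side become bonded on the right. The step drawn here, read from left to right, is a retro-Diels-Alder loss of carbon dioxide from the bicyclic adduct of a 2-pyrone and an alkene.

The reactant is a bicyclic compound with two bridgehead carbons, C4 and C6, joined by three bridges of two atoms each. One bridge is the lactone unit: C2, a carbonyl carbon bonded to C6, and O5, the ring oxygen bonded to C4. The second bridge is the carbon-carbon double bond between C7 and C8, with C7 bonded to C6 and C8 bonded to C4. The third bridge consists of two saturated ring carbons: the one bonded to C6 bears a nitro group, and the one bonded to C4 bears a methyl ester group. Each bridgehead also bears one hydrogen.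

The right side holds two molecules. C2 and O5 leave as carbon dioxide, where O5-C2 rises to a double bond and C2 keeps its carbonyl oxygen. The second product is a six-membered all-carbon ring with the nitro and methyl ester groups on neighbouring saturated carbons. Its other four ring atoms are C6, C7, C8 and C4. In this ring, C6-C7 rises to a double bond, C8-C4 rises to a double bond, and C7-C8 drops to a single bond.

The geometries come from B3LYP-D3(BJ)/def2-SVP and stay the same at both levels; electronic energies in the gas phase are used throughout; a reaction energy is the difference between the separate, relaxed molecules of the two sides. For this step the calculation gives a reaction energy of -5.8 kcal/mol at B3LYP-D3(BJ)/def2-SVP and of -12.3 kcal/mol at B3LYP-D3(BJ)/def2-TZVP, a shift of -6.5 kcal/mol. Among the 384 steps counted for this class, the median shift is -6.7 kcal/mol, with eight of ten between -7.5 kcal/mol and -6.2 kcal/mol; this step is among those counted and lies inside that span. As to a further step of the class, take 6.7 kcal/mol off its reaction energy at B3LYP-D3(BJ)/def2-SVP to estimate the one at B3LYP-D3(BJ)/def2-TZVP, give or take 0.8 kcal/mol, as far as that span reaches from the median; the margin is on the shift between the two levels alone, not on how accurate either level is. Applied to this step, the rule turns -5.8 kcal/mol into -12.5 kcal/mol (less 6.7 kcal/mol); at B3LYP-D3(BJ)/def2-TZVP the calculation gives -12.3 kcal/mol; the two values lie 0.2 kcal/mol apart, inside the margin.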